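Which bonds have to be made and broken in `CC(C)CC[C:7](=[O:5])[CH2:9][SiH3:8]>>CC(C)CC[C:7]([O:5][SiH3:8])=[CH2:9]`? Si8-O5 is the new bond on the product side, and Si8-C9 is lost.

As drawn, from left to right, this step is a 1,3-shift of a silyl group from carbon to oxygen.

What is the molecule on the left? It is a ketone: C7 carries O5 as its carbonyl oxygen, an isopentyl chain on one side and C9 on the other. C9 is a methylene carbon bonded to the silyl group, whose silicon atom Si8 bears three hydrogens.

What is the molecule on the right? It is a silyl enol ether. O5 stands between C7 and Si8, and C9 is a terminal methylene group.

What becomes of the two bonds between O5, C7 and C9? C7-O5 drops to a single bond. C9-C7 rises to a double bond.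

The energies are electronic, in the gas phase; reaction energies are differences between the reactant and the product, each at its lowest located minimum; the two levels differ in how the energy is computed, not in the structures: the geometries are those of B3LYP-D3(BJ)/def2-SVP.

For this step the calculation gives a reaction energy of -4.0 kcal/mol at B3LYP-D3(BJ)/def2-SVP and of -7.1 kcal/mol at B3LYP-D3(BJ)/def2-TZVP, a shift of -3.1 kcal/mol.

In this class, with 203 steps counted, the shift has a median of -2.5 kcal/mol, eight of ten from -3.3 kcal/mol to -1.8 kcal/mol; this step, one of those counted, lies inside that span.

On a further step of the class, take 2.5 kcal/mol off its reaction energy at B3LYP-D3(BJ)/def2-SVP to estimate the one at B3LYP-D3(BJ)/def2-TZVP; 0.8 kcal/mol is the margin, as far as that span reaches from the median; the margin is on the shift between the two levels alone, not on how accurate either level is.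

Worked on this step, -4.0 kcal/mol less 2.5 kcal/mol makes -6.5 kcal/mol, where B3LYP-D3(BJ)/def2-TZVP gives -7.1 kcal/mol; the two values lie 0.6 kcal/mol apart, inside the margin.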